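`C[C:3](/[CH:8]=[C:7](/c1cccc(Cl)c1)[CH:9]=[CH2:1])=[C:5]=O`

Which bonds have to be made and broken between C1, C3, C5, C7, C8 and C9 in `C[C:3](/[CH:8]=[C:7](/c1cccc(Cl)c1)[CH:9]=[CH2:1])=[C:5]=O>>C[C:3]1=[CH:8][C:7](c2cccc(Cl)c2)=[CH:9][CH2:1][C:5]1=O`?

As drawn, from left to right, this step is a six-electron ring closure of a dienylketene to a cyclohexa-2,4-dienone.

What is the reactant? The reactant, `[CH2:1]=[CH:9]/[C:7](=[CH:8]\[C:3](C)=[C:5]=O)c1cccc(Cl)c1`, is an open chain of six carbons, running C5, C3, C8, C7, C9, C1, with an oxygen on C5. C5 is the ketene carbon, double-bonded to that oxygen and to C3. C3 carries a methyl group and is joined by a single bond to C8. C8 bears one hydrogen and a double bond to C7. C7 carries an aryl ring with a chlorine in the meta position and is joined by a single bond to C9. C9 bears one hydrogen and a double bond to C1, and C1 is the methylene end of the chain, with two hydrogens. C3, C5 and C7 bear no hydrogen.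

Which bond is new? One bond forms, C5-C1, between the ketene carbon and the methylene end. No link between two atoms breaks.

What becomes of the five bonds along the chain? C5-C3 drops to a single bond. C8-C7 drops to a single bond, and C9-C1 drops to a single bond. C3-C8 rises to a double bond, and C7-C9 rises to a double bond. The carbon-oxygen double bond on C5 stays as drawn.

What is new in the product? The product, `C[C:3]1=[CH:8][C:7](c2cccc(Cl)c2)=[CH:9][CH2:1][C:5]1=O`, has a six-membered ring of C1, C3, C5, C7, C8 and C9. C5 is now a ring ketone carbon between C3 and C1, and C1 is a ring methylene bound to C5 and C9. The methyl group on C3 and the aryl ring on C7 each now stand on a ring double bond.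

Both barriers count from the minimum at the reactant end of the path, at B3LYP-D3(BJ)/def2-SVP, with geometries and harmonic frequencies of that level, as an ideal gas at 298.15 K and 1 atm; in this class one molecule passes through the saddle point. A Gibbs free energy of activation adds to the electronic barrier the changes in zero-point energy, thermal enthalpy and, times minus the temperature, entropy. In electronic energy 6.3 kcal/mol, in free energy 7.0 kcal/mol: this reaction's correction comes to +0.7 kcal/mol. By itself the entropy term is +1.6 kcal/mol: on one molecule's way to the saddle point, translation and nearly all rotation stay as they were.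

In the 53 reactions counted for this class the median correction is +1.0 kcal/mol, four in five from +0.6 kcal/mol to +1.2 kcal/mol; here it lies inside that range. A margin of 0.4 kcal/mol around the electronic barrier plus 1.0 kcal/mol took in at least four in five of these reactions: keep it for a further reaction. Here: 7.3 kcal/mol by the sum, 7.0 kcal/mol by the calculation: 0.3 kcal/mol apart, inside the margin.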